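`CC/[C:1](=[CH:6]/[N-:5][N+:4]#[C:10]C)[CH3:7]`

Start with the groups at the reacting atoms. C7 is the carbon of a methyl group on C1, C1 also carries an ethyl group, and the nitrile carbon C10 carries a methyl group of its own. The reaction as drawn: `CC/[C:1](=[CH:6]/[N-:5][N+:4]#[C:10]C)[CH3:7]>>CC[C:1](/[CH:6]=[N:5]\[N:4]=[CH:10]\C)=[CH2:7]`. The step drawn here, read from left to right, is a [1,6] shift of hydrogen from a methyl group, cis to the dipole on the far carbon of the vinyl group, to the nitrile carbon of an N-vinyl nitrile imine, giving an azine. This shift is one of two rival steps of this nitrile imine, and this calculation does not show it to beat the other, ring closure to a 4H-pyrazole. In the reactant, C1 and C6 share a double bond, and C6 bears one hydrogen and N5. N5 carries the formal negative charge; N4 carries the positive one and a triple bond to C10. H7 sits on C7. H7-C7 breaks and H7-C10 forms. C7-C1 rises to a double bond, C1-C6 drops to a single bond, C6-N5 rises to a double bond, and N4-C10 goes from triple to double. The product has no formal charges: C7 is a methylene end on C1, and C10 bears the former H7 beside its methyl group. The geometries come from B3LYP-D3(BJ)/def2-SVP; the barriers, electronic energies in the gas phase, count from the reactant at its lowest located minimum. This step's barrier reads 28.4 kcal/mol at M06-2X/def2-TZVP and 26.6 kcal/mol at ωB97M-V/def2-TZVP, a move by -1.8 kcal/mol. In its class the 99 steps computed alike have a median move of -1.9 kcal/mol; eight of ten are found in the span from -3.8 kcal/mol to -1.4 kcal/mol: this step lies inside that span. The ωB97M-V/def2-TZVP barrier of a next step computed alike is estimated from its M06-2X/def2-TZVP barrier by adding the class's median, and 1.9 kcal/mol is the allowance: eight of ten or more of the steps counted came within the allowance. Taken as it is, this step's barrier at M06-2X/def2-TZVP misses the one at ωB97M-V/def2-TZVP by 1.8 kcal/mol; adding the median gives 26.5 kcal/mol and leaves 0.1 kcal/mol: within the allowance. This step belongs to the 99 steps counted.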